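Which molecules meet in this step, and which bonds between which labelled atoms are new on its product side? On the left of `CC(=O)[C:6]#[N+:5][O-:7].C[C:4]#[C:3]c1ccco1>>CC(=O)[c:6]1[n:5][o:7][c:4](C)[c:3]1-c1ccco1`, an acetyl group sits on C6, the carbon end of a nitrile oxide unit in which N5 carries the formal positive charge and O7 the formal negative charge. In the other reactant, an alkyne, a methyl group sits on C4 and a furan ring sits on C3, joined through the ring carbon next to the furan oxygen. As drawn, from left to right, this step is a 1,3-dipolar cycloaddition of a nitrile oxide to an alkyne. The right side holds one molecule, built on a new five-membered ring of three carbons, one nitrogen and one oxygen, and none of its atoms carries a formal charge. Two bonds form: C6-C3, between carbon and carbon, and O7-C4, between oxygen and carbon. In the new ring, N5 stands between C6 and O7, and C3 stands between C6 and C4. C6-N5 and C3-C4, each drawn triple on the left, are ring bonds on the right and are no longer triple. No pair of atoms bonded on the left stands unbonded on the right, so the drawing shows no bond gone. All energies are electronic energies in the gas phase; reaction energies are differences between the separate, relaxed molecules of the two sides; the geometries come from B3LYP-D3(BJ)/def2-SVP and stay the same at both levels. For this step the calculation gives a reaction energy of -76.5 kcal/mol at B3LYP/def2-SVP and of -84.5 kcal/mol at B3LYP-D3(BJ)/def2-SVP; that is a shift of -8.0 kcal/mol. Within the class, over 231 counted steps, the median shift is -7.0 kcal/mol, with eight of ten between -8.5 kcal/mol and -5.4 kcal/mol; among those counted, this step lies inside that span. For a further step in this class, take 7.0 kcal/mol off the value at B3LYP/def2-SVP, and the result estimates its reaction energy at B3LYP-D3(BJ)/def2-SVP, give or take 1.6 kcal/mol (how far the span above reaches from its median); such a margin covers the move from one level to the other and says nothing of the error left at the second. For this step the rule yields -76.5 kcal/mol less 7.0 kcal/mol, that is -83.5 kcal/mol; at B3LYP-D3(BJ)/def2-SVP the calculation gives -84.5 kcal/mol, 1.0 kcal/mol away, inside the margin.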